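Look at the groups around the reacting atoms in this drawing: `C[C:4](=[S:1])[O:2][c:6]1cccc(C#N)c1>>C[C:4]([S:1][c:6]1cccc(C#N)c1)=[O:2]`. On the left, C4 carries a methyl group, a double bond to S1 and a single bond to O2. O2 is joined to C6, a carbon of a benzene ring, and that ring carries a cyano group meta to C6.

As drawn, from left to right, this step is a 1,3 shift of an aryl group from oxygen to sulfur in O-aryl thiono compounds.

What has to change? C6-S1 forms and C6-O2 breaks. As drawn, C4-S1 drops to a single bond and O2-C4 rises to a double bond. So you have four bonds to watch, and several open questions. How long are the bonds on C6 at the saddle point? How far has each one come? How high is the climb, and where does the step end?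

And the shape of the path? The path runs in one stage.

Now go to the saddle point. The optimised structure has lengths of 2.27 Å for C6-S1 and 1.85 Å for C6-O2 at the transition state. You started from C6-O2 at 1.39 Å at the reactant end of the path, and you finish with C6-S1 at 1.78 Å at the product end of the path.

What about the electrons in these bonds? The bond orders are of Wiberg's kind, in the IAO basis and the charges are IAO charges, at B3LYP-D3(BJ)/def2-SVP. Around C6, the calculation has C6-S1 with a bond order of 0.55 at the transition state and C6-O2 with a bond order of 0.45. Around C4, it has O2-C4 with a bond order of 1.48 and C4-S1 with a bond order of 1.38.

How far along is that? C6-S1 stands at 53% of its change in bond order, and C6-O2 stands at 53% of its change in bond order. Where does this place the saddle point between reactant and product? The transition state is central, with a synchronicity of 1.00 at the transition state.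

What do the two heteroatoms do with their charge? You begin with O2 with a charge of -0.28 e at the reactant end of the path and S1 with a charge of -0.13 e. The saddle point has O2 with a charge of -0.34 e at the transition state and S1 with a charge of -0.02 e.

Now for the energies. Unless the sentence names something else, read every energy as electronic energy at ωB97M-V/def2-TZVP on geometries from B3LYP-D3(BJ)/def2-SVP in the gas phase and every barrier as measured from the minimum at the reactant end of the path. How high is the climb? The calculation puts it at a 42.7 kcal/mol barrier above the minimum at the reactant end of the path, in electronic energy at ωB97M-V/def2-TZVP//B3LYP-D3(BJ)/def2-SVP in the gas phase. And where does the step end? It closes with a reaction energy of -12.0 kcal/mol between the minima at the two ends of the path, in electronic energy at ωB97M-V/def2-TZVP//B3LYP-D3(BJ)/def2-SVP in the gas phase.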